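In the reaction `CC(=O)/[CH:3]=[N+:8](/C)[O-:9].N#CC[N:5]=[CH2:1]>>CC(=O)[C@@H:3]1[N:8](C)[O:9][CH2:1][N:5]1CC#N`, an acetyl group sits on C3, and the neighbouring N8 carries a methyl group and O9. In the other molecule a cyanomethyl group sits on N5, while C1 is a methylene end with only hydrogens on it. The step drawn here, read from left to right, is a 1,3-dipolar cycloaddition of a nitrone to an imine. Two bonds form, C3-N5 and O9-C1. C3-N8 drops to a single bond, and N5-C1 drops to a single bond as well. The product `CC(=O)[C@H:3]1[N:5](CC#N)[CH2:1][O:9][N:8]1C` keeps the acetyl group on C3 and the cyanomethyl group on N5, and N8 still carries its methyl group.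

The transition state of this step is endo, with the acetyl carbonyl group s-cis to the reacting C3-N8 double bond, and at the saddle point the reacting atoms form a ring of five atoms. The saddle point and the minima on both sides were optimised at B3LYP-D3(BJ)/def2-SVP in the gas phase; every other level below is a single point on those geometries. How far does the barrier differ from level to level on this saddle point? How high is it at each level, and what reaction energy belongs to each? Unless something else is named, barriers are counted from the separated molecules and given in electronic energy, in the gas phase, at B3LYP-D3(BJ)/def2-SVP.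

The shifts come first, with the geometry's own level as the reference. Going from B3LYP-D3(BJ)/def2-SVP to B3LYP/6-31G(d)//B3LYP-D3(BJ)/def2-SVP, in electronic energy in the gas phase, raises the barrier, counted from the separated molecules, by 8.7 kcal/mol. With the functional of the optimisation kept and another basis set in place, going from B3LYP-D3(BJ)/def2-SVP to B3LYP-D3(BJ)/def2-TZVP//B3LYP-D3(BJ)/def2-SVP, in electronic energy in the gas phase, raises the barrier, counted from the separated molecules, by 4.8 kcal/mol. With the basis set of the optimisation kept and another functional in place, going from B3LYP-D3(BJ)/def2-SVP to PBE0-D3(BJ)/def2-SVP//B3LYP-D3(BJ)/def2-SVP, in electronic energy in the gas phase, lowers the barrier, counted from the separated molecules, by 2.6 kcal/mol.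

Now the barriers themselves, in the same order of levels. In the calculation, the barrier in electronic energy above the separated molecules in the gas phase, always with the saddle point and the minima on both sides as optimised at B3LYP-D3(BJ)/def2-SVP, comes to 9.1 kcal/mol at B3LYP-D3(BJ)/def2-SVP, 17.8 kcal/mol at B3LYP/6-31G(d), 13.9 kcal/mol at B3LYP-D3(BJ)/def2-TZVP and 6.5 kcal/mol at PBE0-D3(BJ)/def2-SVP.

The reaction energies remain, for the step from the two separate molecules to `CC(=O)[C@H]1N(CC#N)CON1C`. The optimisation itself yields a -23.1 kcal/mol reaction energy at B3LYP-D3(BJ)/def2-SVP in the gas phase, in electronic energy, between the separate, relaxed molecules of the two sides. The first single point gives a -14.2 kcal/mol reaction energy at B3LYP/6-31G(d)//B3LYP-D3(BJ)/def2-SVP in the gas phase, in electronic energy, between the separate, relaxed molecules of the two sides. The second gives a -15.6 kcal/mol reaction energy at B3LYP-D3(BJ)/def2-TZVP//B3LYP-D3(BJ)/def2-SVP in the gas phase, in electronic energy, between the separate, relaxed molecules of the two sides. The third gives a -30.4 kcal/mol reaction energy at PBE0-D3(BJ)/def2-SVP//B3LYP-D3(BJ)/def2-SVP in the gas phase, in electronic energy, between the separate, relaxed molecules of the two sides. Outside that comparison, ωB97M-V/def2-TZVP, which benchmarks usually find more accurate, gives this step a barrier of 10.3 kcal/mol on the same geometries. For steps of this kind ωB97M-V/def2-TZVP puts the reaction energy about 11 kcal/mol lower than B3LYP-D3(BJ)/def2-TZVP does, which would make it about -27 kcal/mol for this step.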